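The case discussed here is `C[C:8](O[CH2:4]N)=[C:2](C)[CH3:1]>>C[C:8]1([C:2](C)=[CH2:1])O[CH:4]1N.[H][H]`. In the reactant `C[C:2]([CH3:1])=[C:8](C)O[CH2:4]N`, C8 is one carbon of a tetrasubstituted alkene: it bears a methyl group and the ether oxygen, and it is doubly bonded to C2. C2 carries two methyl groups, and C1 is the carbon of one of them, with H1 attached. On the other side of the oxygen stands C4, a methylene carbon that also holds the amino group; H4 is one of its two hydrogens. The oxygen thus links C8 and C4, which have no direct bond between them in the reactant.

The products are `[CH2:1]=[C:2](C)[C:8]1(C)O[CH:4]1N` and `[H][H]`. Reading the two sides against each other, C4-H4 breaks and C1-H1 breaks, and the two hydrogens leave as a molecule in which H4-H1 forms. C4-C8 forms as well, and with the oxygen already bridging these carbons, a three-membered ring results. As drawn, C8-C2 drops to a single bond, and C1-C2 rises to a double bond, so the alkene moves outward to a methylene end. At the transition state the reacting atoms form a ring of six atoms.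

Several things are left open by the drawings. Where on the path does the transition state lie? Do the two bonds to hydrogen give way in company with the closure of the ring, or does one event come ahead of the other? And how high is the barrier for a step that expels dihydrogen from two carbon atoms?

Two conventions are needed for what comes next. For the energies, energies are given in electronic energy at B3LYP-D3(BJ)/def2-SVP in the gas phase, unless something else is named, and a barrier is counted from the minimum at the reactant end of the path. For the electronic description, the charges are IAO charges and the bond orders are of Wiberg's kind, in the IAO basis.

The path is taken from the reactant end, and the things to look at there are the two carbon-hydrogen bonds, the gap between the two hydrogens, and the separation of C4 from C8. In the computed path, 2% into the stretch of the path in which the bonds change, the electronic energy at B3LYP-D3(BJ)/def2-SVP in the gas phase stands at 54.3 kcal/mol above the minimum at the reactant end of the path; H4-H1 is 1.57 Å long (bond order 0.05), C4-C8 is 2.07 Å long (0.04), C4-H4 is 1.28 Å long (0.85), C1-H1 is 1.25 Å long (0.86).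

The position of the saddle point comes next: the transition state comes at 25% of the stretch of the path in which the bonds change. By the extent of bond change, judged by how far the bond changes have come, the transition state is central. The top of the path corresponds to a barrier of 89.4 kcal/mol in electronic energy above the minimum at the reactant end of the path at B3LYP-D3(BJ)/def2-SVP in the gas phase. A single-point energy on the same geometries yields a barrier of 98.4 kcal/mol in electronic energy above the minimum at the reactant end of the path at ωB97M-V/def2-TZVP//B3LYP-D3(BJ)/def2-SVP in the gas phase.

The matter of sequence can be taken bond by bond. For the two bonds to hydrogen, along the path C1-H1 and C4-H4 change together. For the new dihydrogen bond and the ring closure, along the path C4-C8 lags behind H4-H1. The overall profile of bond change is simple: along the path the bonds change in one stage.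

What remains is the descent toward the products, where the departing dihydrogen and the closing carbon-carbon contact are the features to inspect. On that side of the path, 75% into the stretch of the path in which the bonds change, the electronic energy at B3LYP-D3(BJ)/def2-SVP in the gas phase stands at 67.1 kcal/mol above the minimum at the reactant end of the path; H4-H1 is 0.77 Å long (bond order 0.95), C4-C8 is 1.81 Å long (0.65), C4-H4 is 2.26 Å long (0.03), C1-H1 is 2.25 Å long (0.03).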